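Let us start with what is on the board: `[CH2:5]=[N+:2]=[N-:8].Fc1cc(F)cc(C[C:6]#[CH:9])c1>>Fc1cc(F)cc(C[C:6]2=[CH:9][N:8]=[N:2][CH2:5]2)c1`. The dipole is `[CH2:5]=[N+:2]=[N-:8]`, and the alkyne `[CH:9]#[C:6]Cc1cc(F)cc(F)c1` ends in a terminal carbon, C9. C5-C6 forms and N8-C9 forms, and the product `Fc1cc(F)cc(C[C:6]2=[CH:9][N:8]=[N:2][CH2:5]2)c1` has a five-membered ring. The 3,5-difluorophenyl group sits on the methylene attached to C6: it stands on no atom that gains a bond, but on the carbon next to one. Now we change that one group and draw `C#CCC(=O)N(C)C`, where the dimethylcarbamoyl group sits on the same methylene through its carbonyl carbon.

The forecaster reasoned that the saturated methylene would leave the group only an inductive and through-space influence. It reasoned that diazomethane would react as a nucleophilic dipole. It thought that any group pulling density from the triple bond should lower the barrier somewhat. The forecaster judged that the amide carbonyl would pull harder at this distance than the fluorinated ring, since the carbonyl carbon would be bonded directly to the spacer. The forecaster expected the dimethylcarbamoyl member to have the lower barrier, and it guessed a figure for the gap.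

Unless the sentence names something else, read every energy as electronic energy at ωB97M-V/def2-TZVP on geometries from B3LYP-D3(BJ)/def2-SVP in the gas phase and every barrier as measured from the separated molecules. The blind forecast that the dimethylcarbamoyl member would have the lower barrier holds: the barrier in electronic energy above the separated molecules at ωB97M-V/def2-TZVP//B3LYP-D3(BJ)/def2-SVP in the gas phase for the 3,5-difluorophenyl member, 16.7 kcal/mol, is higher than that for the dimethylcarbamoyl member, 15.2 kcal/mol. On the size of the gap, the blind forecast of 1.5 kcal/mol for the gap by which the dimethylcarbamoyl member would lie below the other, both barriers taken in electronic energy above the separated molecules at ωB97M-V/def2-TZVP//B3LYP-D3(BJ)/def2-SVP in the gas phase, came out exactly right, which counts as a hit. Going from the dimethylcarbamoyl group to the 3,5-difluorophenyl group on that methylene, the barrier in electronic energy above the separated molecules at ωB97M-V/def2-TZVP//B3LYP-D3(BJ)/def2-SVP in the gas phase of the 3,5-difluorophenyl member lies 1.5 kcal/mol above that of the dimethylcarbamoyl member.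

Now we look at each transition state. C6 carries the methylene, and C9 carries its hydrogen. We ask about C5-C6 at the carbon beside the group, then about N8-C9 at the terminal carbon. By bond order is meant the Wiberg bond order in the IAO basis, at B3LYP-D3(BJ)/def2-SVP. How far has each forming bond come, and how evenly? The two members are about the same in the mean share of their change in bond order that the two forming bonds have made, the share of its change in bond order that C5-C6 has made, the share of its change in bond order that N8-C9 has made and the synchronicity, all at the transition state. Along the path, the transition state is early in both members.

We draw the second product too, `CN(C)C(=O)CC1=CN=NC1`, beside the first. At the end of the step, the reaction energy in electronic energy between the separate, relaxed molecules of the two sides at ωB97M-V/def2-TZVP//B3LYP-D3(BJ)/def2-SVP in the gas phase for the dimethylcarbamoyl member, -57.0 kcal/mol, and that for the 3,5-difluorophenyl member, -56.4 kcal/mol, are about the same. On the last line of the board, the barrier in electronic energy above the separated molecules at B3LYP-D3(BJ)/def2-SVP in the gas phase for the dimethylcarbamoyl member, 11.4 kcal/mol, is lower than that for the 3,5-difluorophenyl member, 13.3 kcal/mol.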